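`C[C:4]1=[CH:2][S:9][C@H:6]1c1ccco1`

Which bonds between S9, C2, C4 and C6 have to be made and broken in `C[C:4]1=[CH:2][S:9][C@H:6]1c1ccco1>>C/[C:4]([CH:2]=[S:9])=[CH:6]\c1ccco1`, and what does each of these atoms carry? The step drawn here, read from left to right, is a four-electron ring opening of a 2H-thiete.

The one bond that has to be broken is S9-C6, and no two atoms that are apart in the reactant become bonded. The reactant `C[C:4]1=[CH:2][S:9][C@H:6]1c1ccco1` is a four-membered ring of C2, C4, C6 and S9, with a double bond between C2 and C4. C2 carries one hydrogen and is bonded to S9. C4 carries the methyl group. C6 is the stereocentre of the molecule and carries one hydrogen and a furyl group. S9 links C2 and C6 and carries no substituent. The product `C/[C:4]([CH:2]=[S:9])=[CH:6]\c1ccco1` is an open chain. In it, S9-C2 rises to a double bond, C4-C6 rises to a double bond, and C2-C4 drops to a single bond. S9 is now the terminal sulfur of a thioaldehyde group on C4, and C6 is an alkene carbon.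

Geometries from B3LYP-D3(BJ)/def2-SVP; on them electronic energies in the gas phase, barriers from the reactant at its lowest located minimum. This step's barrier reads 13.8 kcal/mol at B3LYP-D3(BJ)/def2-SVP and 22.6 kcal/mol at ωB97M-V/def2-TZVP, a move by +8.8 kcal/mol. In its class 106 steps are computed alike, median move +6.3 kcal/mol; eight of ten of those steps lie between +5.5 kcal/mol and +7.8 kcal/mol: this step lies over the upper end of that span. For a next step computed alike, put the ωB97M-V/def2-TZVP barrier at the B3LYP-D3(BJ)/def2-SVP barrier plus the class's median, allowance 1.5 kcal/mol: among the steps counted the allowance covered eight of ten or more. By themselves this step's two barriers differ by 8.8 kcal/mol; adding the median gives 20.1 kcal/mol and leaves 2.5 kcal/mol: outside the allowance. The 106 steps counted include this step.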